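In `COC[N:5]=[N+:7]=[N-:4].Brc1ccc([C:3]#[CH:1])cc1>>COC[n:5]1[n:7][n:4][cH:1][c:3]1-c1ccc(Br)cc1`, N5 of the azide carries a methoxymethyl group and N4 is the free end of the azide chain, while C3 of the alkyne carries the bromophenyl ring and C1 carries a hydrogen. As drawn, from left to right, this step is a 1,3-dipolar cycloaddition of an azide to an alkyne. Two bonds form, N5-C3 and N4-C1, and they close a ring of five atoms. In the product the methoxymethyl group and the bromophenyl ring stand on neighbouring ring atoms, N5 and C3.

From these structures the forecaster reasoned that the azide would have to bend and the triple bond would have to distort on the way to the saddle point. The bromophenyl ring should lower the vacant frontier orbital of the alkyne and should help the reaction. The two neighbouring groups should add a penalty of their own, and the conjugation of the aryl ring with the triple bond should suffer as C3 bends away from linearity. The forecaster judged that the cost of bending and distortion would outweigh the electronic help. On the overall change the forecaster reasoned that two pi bonds traded for two sigma bonds and an aromatic ring should release energy. It expected the neighbouring groups and the lost conjugation of the aryl ring with the alkyne to moderate that release.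

Unless the sentence names something else, read every energy as electronic energy at ωB97M-V/def2-TZVP on geometries from B3LYP-D3(BJ)/def2-SVP in the gas phase and every barrier as measured from the separated molecules. For this saddle point the calculation finds a barrier of 17.8 kcal/mol above the separated molecules, in electronic energy at ωB97M-V/def2-TZVP//B3LYP-D3(BJ)/def2-SVP in the gas phase. Concerning the climb, the blind forecast of 27.5 kcal/mol for the barrier in electronic energy above the separated molecules at ωB97M-V/def2-TZVP//B3LYP-D3(BJ)/def2-SVP in the gas phase came out 9.7 kcal/mol too high.

The next question is what other levels of theory give for the same geometries. The barrier in electronic energy above the separated molecules in the gas phase, always with the saddle point and the minima on both sides as optimised at B3LYP-D3(BJ)/def2-SVP, comes to 12.0 kcal/mol at B3LYP-D3(BJ)/def2-SVP, 20.4 kcal/mol at M06-2X/def2-TZVP, 11.7 kcal/mol at PBE0-D3(BJ)/def2-SVP, 19.7 kcal/mol at ωB97X-D/def2-TZVP and 17.8 kcal/mol at ωB97M-V/def2-TZVP. Taking the geometry's own level as the reference, from B3LYP-D3(BJ)/def2-SVP to M06-2X/def2-TZVP//B3LYP-D3(BJ)/def2-SVP the barrier, counted from the separated molecules, rises by 8.4 kcal/mol; both barriers are in electronic energy in the gas phase. In the second comparison, from B3LYP-D3(BJ)/def2-SVP to ωB97X-D/def2-TZVP//B3LYP-D3(BJ)/def2-SVP the barrier, counted from the separated molecules, rises by 7.7 kcal/mol; both barriers are in electronic energy in the gas phase. In the third comparison, from B3LYP-D3(BJ)/def2-SVP to PBE0-D3(BJ)/def2-SVP//B3LYP-D3(BJ)/def2-SVP the barrier, counted from the separated molecules, moves by 0.3 kcal/mol: the two values count as about the same; both barriers are in electronic energy in the gas phase.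

The step leads on to the product. The path ends at a reaction energy of -66.6 kcal/mol between the minima at the two ends of the path, in electronic energy at ωB97M-V/def2-TZVP//B3LYP-D3(BJ)/def2-SVP in the gas phase. The geometry's own level gives a reaction energy of -64.3 kcal/mol between the minima at the two ends of the path, in electronic energy at B3LYP-D3(BJ)/def2-SVP in the gas phase. The two sides differ by a reaction energy of -74.7 kcal/mol between the separate, relaxed molecules of the two sides, in electronic energy at ωB97M-V/def2-TZVP//B3LYP-D3(BJ)/def2-SVP in the gas phase. The blind forecast of -58.0 kcal/mol for the reaction energy in electronic energy between the separate, relaxed molecules of the two sides at ωB97M-V/def2-TZVP//B3LYP-D3(BJ)/def2-SVP in the gas phase came out 16.7 kcal/mol too high.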